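Student: Which bonds change in this step, and what sits at the atoms involved?

Tutor: Take the labelled drawing, reactant on the left and product on the right: `C/[N:6]=[C:1](\C)[O:5][c:9]1ccc(C=O)cc1>>C[N:6]([C:1](C)=[O:5])[c:9]1ccc(C=O)cc1`. As drawn, from left to right, this step is a Chapman rearrangement. The left-hand molecule is an aryl imidate. Its benzene ring is attached through C9 to O5, and a formyl group stands para to C9 on that ring. O5 is joined to C1, which carries a methyl group. N6 is doubly bonded to C1 and carries a methyl group as well. The right-hand molecule is a tertiary amide: C1 is its carbonyl carbon, O5 its carbonyl oxygen, and N6 its nitrogen, which carries the benzene ring and a methyl group. Now go through the changes bond by bond. The new bond on the product side is C9-N6, between the ring carbon and the nitrogen. The bond that is gone is C9-O5, between that ring carbon and the oxygen that held it in the imidate. Between C1 and its two heteroatoms the drawn double bond changes place: O5-C1 rises to a double bond, and C1-N6 drops to a single bond.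

The class is one in which one molecule becomes another; a reaction energy here is the product side's energy less the reactant side's, taken between the reactant and the product, each at its lowest located minimum; geometries, harmonic frequencies and energies are all computed at B3LYP-D3(BJ)/def2-SVP in the gas phase. The electronic reaction energy of this step, -20.0 kcal/mol, becomes -19.1 kcal/mol with zero-point energy: the correction amounts to +0.9 kcal/mol. Zero-point energy is what vibrations hold even at absolute zero; as many molecules leave as entered, and what changes is how stiff the vibrations are. Class aside, over 14,077 computed steps in which one molecule becomes another, none larger than 26 non-hydrogen atoms, the median of the corrections is 0.0 kcal/mol and four in five fall between -0.9 kcal/mol and +1.8 kcal/mol; without a class to go by, the estimate is the electronic reaction energy itself, give or take 1.8 kcal/mol. +0.6 kcal/mol is the median correction of 151 counted steps of this one class; four in five of them lie from +0.3 kcal/mol to +0.8 kcal/mol; this step lies over that range. To estimate the reaction energy with zero-point energy of a further step of this class, add 0.6 kcal/mol to its electronic reaction energy and allow 0.3 kcal/mol, that range's farthest reach from its median; the two margins come from how far the corrections scatter; the error of the level itself is in neither. Here the rule by the count of molecules leaves -20.0 kcal/mol as it stands, and the calculation gives -19.1 kcal/mol: a gap of 0.9 kcal/mol, inside that rule's margin of 1.8 kcal/mol. The class's rule yields -20.0 kcal/mol plus 0.6 kcal/mol, that is -19.4 kcal/mol, and leaves 0.3 kcal/mol to the computed -19.1 kcal/mol: inside the class's margin of 0.3 kcal/mol; here the class's rule comes nearer; since the class's margin is the longer side of the class's range, a step beyond the end nearer the median can still lie inside that margin.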